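A: The problem as set. Take the step `C=[C:5]([CH2:7]O)[CH2:3][O:8]O>>C=[C:5]=[CH2:3].O[O:8][CH2:7]O`, in which one molecule, `C=C(CO)COO`, gives two, `C=C=C` and `OCOO`. How high is the barrier, and where does the transition state lie between the two sides? On the convention: what follows is electronic energy at B3LYP-D3/TZVP in the gas phase wherever nothing else is named, with each barrier counted from the reactant as the data set optimised it on its own. The RGD1 data set reports no path followed from this saddle point at a DFT level; it assigned the saddle point to this reaction with a trained classifier; the energies, at B3LYP-D3/TZVP, are the set's own, and the bond orders and charges are ours, at B3LYP-D3(BJ)/def2-SVP on the set's geometries.

B: Begin with the drawn structures. Which bonds change?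

A: In the reactant C5 carries three carbon neighbours: a terminal methylene group by a double bond, the hydroxymethyl carbon C7, and C3, which bears the hydroperoxy group through O8. In the products C7 sits on O8. So C7-O8 forms, while C7-C5 breaks and C3-O8 breaks. C5-C3 rises to a double bond, which gives the cumulated diene.

B: And the shape of the transition state?

A: C7, C5, C3 and O8 close a ring of four atoms.

B: What would one say about the barrier from the drawing alone?

A: A forecaster who saw only the structures reasoned that a saturated migrating carbon should bridge C5 and O8 with poor overlap in so small a ring. It reasoned that two bonds would be stretched with only partial compensation from the new one. The forecaster judged the peroxide oxygen a good leaving atom, and it thought that the hydroxyl group on C7 would stabilise some positive character there. Its barrier guess should therefore be read as one tempered by these helps.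

B: And the calculation?

A: The calculation gives a 93.9 kcal/mol barrier in electronic energy at B3LYP-D3/TZVP in the gas phase (above the reactant as the data set optimised it on its own). On the barrier: the blind forecast of 60.0 kcal/mol for the barrier in electronic energy at B3LYP-D3/TZVP in the gas phase (above the reactant as the data set optimised it on its own) lies 33.9 kcal/mol under the calculated value.

B: What of the two sides?

A: The calculation gives a 25.9 kcal/mol reaction energy in electronic energy at B3LYP-D3/TZVP in the gas phase (between the molecules of the two sides, each as the data set optimised it on its own). For the back reaction it gives a reverse barrier in electronic energy at B3LYP-D3/TZVP in the gas phase (above the separate products, each as the data set optimised it on its own) that comes to 68.0 kcal/mol.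

B: Now the geometry of the ring. What did the forecaster picture?

A: The forecaster expected the migration to be somewhat advanced. It expected both bonds to O8 to be strongly stretched, and it guessed that the forming one would be only slightly the shorter of the two.

B: The lengths, then.

A: The saddle point shows C7-O8 at 1.99 Å and C7-C5 at 2.44 Å and C3-O8 at 1.67 Å at the transition state. On the forming bond: the forecast of 2.00 Å for C7-O8 is 0.01 Å longer than the calculated value and counts as a hit. On the breaking bond to oxygen: the forecast of 2.05 Å for C3-O8 is 0.38 Å longer than the calculated value.

B: Lengths of different bond types are awkward to set side by side. How far has each bond changed?

A: A word on terms: by bond order is meant the Wiberg bond order in the IAO basis, by charge the IAO charge, at B3LYP-D3(BJ)/def2-SVP on the data set's geometries. The calculation gives a bond order of 0.38 for C7-O8 at the transition state, a bond order of 0.32 for C7-C5 and a bond order of 0.62 for C3-O8. As shares of each change: C7-C5 has made 68% of its change in bond order, C7-O8 has made 40% of its change in bond order, and C3-O8 has made 35% of its change in bond order.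

B: So which of the two breaking bonds counts as further along?

A: At the transition state, C3-O8 is less advanced than C7-C5. For the two bonds at oxygen, C7-O8 and C3-O8 are about equally far along at the transition state.

B: And C5-C3?

A: The calculation gives a bond order of 1.34 for C5-C3 at the transition state.

B: Is there charge on the migrating carbon?

A: The calculation gives a charge of 0.06 e on C7 and a charge of -0.26 e on O8.

B: That leaves the position of the saddle point.

A: Averaged, the three forming and breaking bonds have made 47% of their change in bond order on average, and the calculation gives a synchronicity of 0.78 at the transition state. The saddle point is central.

In short: a barrier of 93.9 kcal/mol in electronic energy at B3LYP-D3/TZVP in the gas phase (above the reactant as the data set optimised it on its own); a central transition state.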